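Student: In `FC(F)(F)[C:8]1=[C:3](C(F)(F)F)[C@:4]2(c3ccccc3Cl)O[C@H:5]1[CH:6]=[CH:9]2>>FC(F)(F)[c:8]1[c:3](C(F)(F)F)[c:4](-c2ccccc2Cl)o[cH:5]1.[CH:9]#[CH:6]`, which bonds have to be made and broken, and what do I allow for when its barrier is computed in two ways?

Tutor: The two bonds to break are C4-C9 and C5-C6, and no bond forms between atoms that are apart in the reactant. The step drawn here, read from left to right, is a retro-Diels-Alder loss of an alkyne from a 7-oxanorbornadiene to a furan.

Let us read the reactant with care. It is a bicycle: a six-membered carbon ring of C3, C4, C9, C6, C5 and C8, with an oxygen bridging C4 and C5. These two bridgeheads carry different groups. C4 bears an ortho-chlorophenyl group and is bonded to C3, C9 and the bridging oxygen. C5 bears a hydrogen and is bonded to C8, C6 and the same oxygen. The reactant has two carbon-carbon double bonds as drawn. One is C3-C8, and each of its carbons bears a trifluoromethyl group. The other is C6-C9, and each of its carbons bears a hydrogen.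

Both breaking bonds run from a bridgehead into the C6-C9 unit: C4-C9 at one end, C5-C6 at the other. So that two-carbon unit leaves as acetylene, `[CH:9]#[CH:6]`, in which C6-C9 rises to a triple bond and each carbon keeps its hydrogen. What stays behind is the five-membered ring of the bridging oxygen with C4, C3, C8 and C5, now the furan `FC(F)(F)[c:8]1[cH:5]o[c:4](-c2ccccc2Cl)[c:3]1C(F)(F)F`. In this ring C4-C3 rises to a double bond, C8-C5 rises to a double bond, and C3-C8 drops to a single bond.

Barriers from the reactant at its lowest located minimum, in electronic energy, in the gas phase, on geometries optimised at B3LYP-D3(BJ)/def2-SVP. This step's barrier is 37.6 kcal/mol at M06-2X/def2-TZVP and 41.7 kcal/mol at ωB97M-V/def2-TZVP: it moves by +4.1 kcal/mol. In its class, 153 steps computed alike, the same change comes to +3.8 kcal/mol in the median and to between +3.4 kcal/mol and +4.3 kcal/mol in eight of ten: this step lies inside that span. A next step of this class computed alike: its barrier at M06-2X/def2-TZVP plus the class's median, give or take 0.5 kcal/mol, is what to expect at ωB97M-V/def2-TZVP: it held in eight of ten or more of these steps. For this step too the sum came within the allowance: 41.4 kcal/mol, 0.3 kcal/mol from its barrier at ωB97M-V/def2-TZVP.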